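`C[CH:1]=[N+:7]=[N-:2].c1cc(C[C:5]#[CH:3])co1>>C[C@@H:1]1[N:7]=[N:2][C:5](Cc2ccoc2)=[CH:3]1`

`C[CH:1]=[N+:7]=[N-:2].c1ccc(C[C:5]#[CH:3])nc1>>C[C@H:1]1[N:7]=[N:2][C:5](Cc2ccccn2)=[CH:3]1`

The pair shown is made of two reactions of a single class: each time, from left to right as drawn, a 1,3-dipolar cycloaddition of a diazo compound to an alkyne.

One group is swapped between the two drawings: the 3-furyl member carries a 3-furyl group where the 2-pyridyl member carries a 2-pyridyl group. Reminder to self: the 3-furyl group is a five-membered ring holding one oxygen; the 2-pyridyl group is a six-membered ring holding one nitrogen, and that nitrogen is bonded to the ring carbon carrying the attachment.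

Left-hand side, both members: two molecules. One is the diazo compound, chain C1, N7, N2, with a methyl group and a hydrogen on C1. The other is the terminal alkyne, with a hydrogen on C3 and a methylene on C5. Right-hand side, both members: one molecule, built on a five-membered ring of C1, N7, N2, C5 and C3.

New on the right: two bonds, C1-C3 and N2-C5. Nothing comes apart completely. C1-N7 drops to a single bond, and C3-C5 goes from triple to double.

Where the swapped group sits: on the methylene carbon, which is bonded to C5. On both sides, that one carbon stands between the group and C5.

Reactants and products keep the structures optimised at B3LYP-D3(BJ)/def2-SVP, at whichever level their energy is computed; neither the kind of energy nor the medium changes: each number is an electronic reaction energy in the gas phase; two reaction energies within 1.0 kcal/mol of each other are too close to call; otherwise the more negative one is named as the lower; right-hand side less left-hand side, taken between the separate, relaxed molecules of the two sides: that is either member's reaction energy.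

For the reaction energy at B3LYP-D3(BJ)/def2-SVP the calculation returns -58.1 kcal/mol for the 3-furyl member and -57.1 kcal/mol for the 2-pyridyl member; with a difference of 1.0 kcal/mol no lower member is named.

The 3-furyl member's reaction energy at ωB97M-V/def2-TZVP amounts to -60.9 kcal/mol, the 2-pyridyl member's to -59.4 kcal/mol: the 3-furyl member is lower in reaction energy by 1.5 kcal/mol.

The 2-pyridyl member's reaction energy less the 3-furyl member's equals the energy of an exchange on paper, in which the 2-pyridyl member's reaction runs forwards and the 3-furyl member's backwards.

The step from B3LYP-D3(BJ)/def2-SVP to ωB97M-V/def2-TZVP changes the reaction energy of the 3-furyl member by -2.8 kcal/mol and that of the 2-pyridyl member by -2.3 kcal/mol; with its sign, the difference is +1.0 kcal/mol before and +1.5 kcal/mol after the change, 0.5 kcal/mol apart.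

For this class the count runs over 329 pairs, which draw on 315 reactions: signs aside, the median is 2.5 kcal/mol for a reaction energy's shift and 0.5 kcal/mol for a difference's change, and 1.6 kcal/mol bounds the change in eight pairs out of ten; 261 pairs can be ranked at B3LYP-D3(BJ)/def2-SVP, and at ωB97M-V/def2-TZVP the ranking is unchanged in 236, reversed in 6 and lost, as too close, in 19; the pairs counted for the class include this pair.

In the case of one more pair from this class, the difference at B3LYP-D3(BJ)/def2-SVP is kept as the estimate at ωB97M-V/def2-TZVP, with 1.6 kcal/mol either way covering eight cases out of ten; the lower member stays the lower in 236 of 261 pairs that can be ranked; for a single reaction energy the median shift is 2.5 kcal/mol: at least twice a difference's 0.5 kcal/mol; whether either level is right in itself, these counts do not say.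

The rule, applied to this pair, misses by 0.5 kcal/mol, within the 1.6 kcal/mol allowed; at B3LYP-D3(BJ)/def2-SVP no lower member can be named, while at ωB97M-V/def2-TZVP the 3-furyl member lies lower.

How often such an estimate holds was counted on some computed cases of the class; for further cases it may hold less often.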